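The bonds to be made and broken can all be read off the reaction as drawn: `C=C[C:9]#[N+:8][O-:2].CC(C)N(C)[C:4]#[N:5]>>C=C[c:9]1[n:8][o:2][c:4](N(C)C(C)C)[n:5]1`. The step drawn here, read from left to right, is a 1,3-dipolar cycloaddition of a nitrile oxide to a nitrile.

Two bonds have to be made: C9-N5 and O2-C4. No bond has to be broken outright. C9-N8 starts as a triple bond and drops to a double bond, and N5-C4 does the same. N8-O2 is drawn as a single bond on both sides of the arrow.

Now the molecules, one at a time. The nitrile oxide is a short chain: a vinyl group on C9, C9 triple-bonded to N8, and N8 bonded to O2. As drawn, N8 carries a formal plus charge and O2 a formal minus charge. Those three atoms are the part that reacts, and the carbon-carbon double bond of the vinyl group stays as it is.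

The partner is a nitrile whose carbon bears an amine nitrogen. C4 is triple-bonded to N5 and singly bonded to a nitrogen that carries one methyl group and one isopropyl group. N5 is the bare end of the cyano group and bears nothing else. This molecule has no formal charges, and its two alkyl groups pass into the product untouched.

The pairing runs end to end: C9, the carbon end of the nitrile oxide, takes N5, and O2, its oxygen end, takes C4.

The product is a five-membered ring of C9, N8, O2, C4 and N5 with no formal charges, in which C9 now bears the vinyl group and C4 the amino group.

Both barriers count from the separated molecules, at B3LYP-D3(BJ)/def2-SVP in the gas phase, with geometries and harmonic frequencies of that level; in this class two molecules meet at the saddle point. Zero-point energy is what a molecule's vibrations keep at absolute zero; a barrier takes in its change from starting point to saddle point. A correction of +0.8 kcal/mol leads from 6.8 kcal/mol in electronic energy to 7.6 kcal/mol with zero-point energy. 56 reactions counted for the class: a median correction of +0.7 kcal/mol, four in five between +0.4 kcal/mol and +1.2 kcal/mol. A margin of 0.5 kcal/mol around the electronic barrier plus 0.7 kcal/mol took in at least four in five of these reactions: keep it for a further reaction. For this reaction the sum is 7.5 kcal/mol, the computed barrier 7.6 kcal/mol: a gap of 0.1 kcal/mol, inside the margin.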